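How high is the barrier in `O=[C:5]=[CH2:3].CC(C)(C(F)(F)F)[C:8]#[CH:9]>>CC(C)(C(F)(F)F)[C:8]1=[CH:9][CH2:3][C:5]1=O`, and what does its transition state look like?

Seeing these two structures, the forecaster thought that the carbonyl carbon C5 would be the atom to engage first. It reasoned that the carbon-oxygen bond at C5 could take up electron density. The forecaster judged the methylene carbon C3 to be a poor partner until late in the event. It expected C5-C8 to be short at the transition state and C3-C9 to be long and only loosely developing. The forecaster thought that the quaternary group on C8 would push the ketene away somewhat and lengthen C5-C8 slightly. It expected the trifluoromethyl group to make the triple bond a weaker nucleophile, and it expected the barrier to go up for that reason. The forecaster reasoned as well that bending the alkyne carbons would cost energy. It judged that one bond largely made and the other scarcely begun would put the saddle point at a central position on the path.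

Now read the drawing with me, before we come to any number. As drawn, from left to right, this step is a [2+2] cycloaddition of a ketene with an alkyne to a cyclobutenone. Partner A is `[CH2:3]=[C:5]=O`, which bears C3 and C5, and partner B is `[CH:9]#[C:8]C(C)(C)C(F)(F)F`, which bears C8 and C9. The product is `CC(C)([C:8]1=[CH:9][CH2:3][C:5]1=O)C(F)(F)F`, and its ring has four members. As drawn, C3-C9 and C5-C8 form, C3-C5 drops to a single bond, and C8-C9 drops to a double bond. C8 bears the quaternary carbon with its two methyl groups and the trifluoromethyl group, and C9 carries the hydrogen. Those two new bonds are the natural place to begin measuring, with the finished ring as our yardstick.

Take the bond between C5 and C8. The optimised product has C5-C8 measuring 1.50 Å at the product end of the path, and the saddle point has C5-C8 measuring 1.69 Å at the transition state. The forecast of 1.85 Å for C5-C8 was 0.16 Å too long.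

Next comes the bond between C3 and C9. The product has C3-C9 measuring 1.53 Å at the product end of the path, and the saddle point has C3-C9 measuring 2.54 Å at the transition state. Concerning this distance, the forecast of 2.45 Å for C3-C9 was 0.09 Å too short, which counts as a hit.

Lengths are one measure, and electrons give us another. By bond order is meant the Wiberg bond order in the IAO basis, by charge the IAO charge, at B3LYP-D3(BJ)/def2-SVP. So how far has each bond come at the saddle point? The structure carries a C5-C8 bond order of 0.63 at the transition state and a C3-C9 bond order of 0.28. In terms of progress, C5-C8 has made 62% of its change in bond order, and C3-C9 has made 28% of its change in bond order. The two forming bonds have made 45% of their change in bond order on average. The blind forecast that the transition state would be central holds: the saddle point is central.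

You will want the sequence as well. The path runs in one stage, and along the path C5-C8 changes before C3-C9. The bonds inside the partners show a C3-C5 bond order of 1.45 at the transition state and a C8-C9 bond order of 2.21.

Which way does charge travel on the way up? Partner B has given up 0.21 e of charge at the transition state, and partner A has taken up 0.21 e of charge at the transition state. On the orbital side, partner B offers the HOMO of partner B at -7.8 eV at B3LYP-D3(BJ)/def2-SVP, and partner A offers the LUMO of partner A at -1.1 eV at B3LYP-D3(BJ)/def2-SVP. The gap from the HOMO of partner B to the LUMO of partner A at B3LYP-D3(BJ)/def2-SVP, 6.6 eV, is smaller than the gap from the HOMO of partner A to the LUMO of partner B at B3LYP-D3(BJ)/def2-SVP, 7.4 eV.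

That leaves the energy, which is the part of your question still open. What follows is electronic energy at ωB97M-V/def2-TZVP on geometries from B3LYP-D3(BJ)/def2-SVP in the gas phase wherever nothing else is named, with each barrier counted from the complex of the two partners. Let us fix the two ends of the path, since the climb lies between them. The calculation separates them by a reaction energy of -37.2 kcal/mol in electronic energy between the minima at the two ends of the path at ωB97M-V/def2-TZVP//B3LYP-D3(BJ)/def2-SVP in the gas phase.

Each partner pays for its change of shape on the way to the saddle point. The electronic distortion energy of partner A at B3LYP-D3(BJ)/def2-SVP in the gas phase, 30.1 kcal/mol, is larger than that of partner B, 11.3 kcal/mol. Against that bill stands an electronic interaction energy of -18.7 kcal/mol between the two distorted partners at the transition state at B3LYP-D3(BJ)/def2-SVP in the gas phase.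

Now the height itself, from two starting points. Counted from the separated molecules, the path has a barrier of 22.8 kcal/mol in electronic energy above the separated molecules at B3LYP-D3(BJ)/def2-SVP in the gas phase. Counted from the complex, the calculation arrives at a barrier of 33.2 kcal/mol in electronic energy above the complex of the two partners at ωB97M-V/def2-TZVP//B3LYP-D3(BJ)/def2-SVP in the gas phase. The blind forecast of 31.0 kcal/mol for the barrier in electronic energy above the complex of the two partners at ωB97M-V/def2-TZVP//B3LYP-D3(BJ)/def2-SVP in the gas phase was 2.2 kcal/mol too low.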